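What sits on the reacting atoms? In `CC(C)(C)[CH:2]=[N+:7]=[N-:8]` the carbon C2 carries a hydrogen and a tert-butyl group and is joined to N7, which is joined to the terminal N8. In `COC(=O)[C:9]#[C:6]C(F)(F)F` the triple bond runs between C9, which bears the methyl ester group, and C6, which bears the trifluoromethyl group.

Which bonds must change to reach `COC(=O)[C:9]1=[C:6](C(F)(F)F)[N:8]=[N:7][C@@H:2]1C(C)(C)C`? C2-C9 forms and N8-C6 forms. C9-C6 drops to a double bond, and C2-N7 drops to a single bond. The drawn product is a ring of five atoms in which C2 keeps its hydrogen and its tert-butyl group.

What would one expect for the climb? The forecaster reasoned that the ester group and the trifluoromethyl group would both bring the orbitals of the triple bond close to the occupied orbital of the diazo partner. It expected this to ease the step. The forecaster thought that the tert-butyl group would press against the ester group as the carbon-carbon bond closes, and that this would add to the barrier. It also expected a cost for bending the linear diazo unit.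

What would one expect for the energy of the whole step? The forecaster argued that two pi bonds would be traded for two sigma bonds. It expected the product to keep a carbon-carbon double bond conjugated with the ester group and a nitrogen-nitrogen double bond, and it guessed a strongly negative reaction energy.

How are the energies counted? Throughout, the level is ωB97M-V/def2-TZVP//B3LYP-D3(BJ)/def2-SVP in the gas phase and the energies are given in electronic energy, unless something else is named; a barrier is counted from the separated molecules.

How high is the saddle point? The computed answer is a 3.2 kcal/mol barrier in electronic energy above the separated molecules at ωB97M-V/def2-TZVP//B3LYP-D3(BJ)/def2-SVP in the gas phase. The blind forecast of 11.0 kcal/mol for the barrier in electronic energy above the separated molecules at ωB97M-V/def2-TZVP//B3LYP-D3(BJ)/def2-SVP in the gas phase was 7.8 kcal/mol too high.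

Where does the product lie? The calculation finds a reaction energy in electronic energy between the separate, relaxed molecules of the two sides at ωB97M-V/def2-TZVP//B3LYP-D3(BJ)/def2-SVP in the gas phase that comes to -66.5 kcal/mol. On this second quantity, the blind forecast of -50.0 kcal/mol for the reaction energy in electronic energy between the separate, relaxed molecules of the two sides at ωB97M-V/def2-TZVP//B3LYP-D3(BJ)/def2-SVP in the gas phase was 16.5 kcal/mol too high.

What do other levels make of the same saddle point? Keeping the structures of the saddle point and of the minima on both sides as B3LYP-D3(BJ)/def2-SVP gave them, the barrier in electronic energy above the separated molecules in the gas phase is -0.3 kcal/mol at B3LYP-D3(BJ)/def2-SVP, -1.6 kcal/mol at B3LYP-D3(BJ)/6-31G(d), 2.9 kcal/mol at B3LYP-D3(BJ)/def2-TZVP, 1.8 kcal/mol at PBE0-D3(BJ)/def2-TZVP and 3.2 kcal/mol at ωB97M-V/def2-TZVP. Taken one by one, set against B3LYP-D3(BJ)/def2-SVP, B3LYP-D3(BJ)/6-31G(d)//B3LYP-D3(BJ)/def2-SVP lowers the barrier, counted from the separated molecules, by 1.3 kcal/mol, both in electronic energy in the gas phase. With the triple-zeta basis, set against B3LYP-D3(BJ)/def2-SVP, B3LYP-D3(BJ)/def2-TZVP//B3LYP-D3(BJ)/def2-SVP raises the barrier, counted from the separated molecules, by 3.1 kcal/mol, both in electronic energy in the gas phase. With the other functional, set against B3LYP-D3(BJ)/def2-SVP, PBE0-D3(BJ)/def2-TZVP//B3LYP-D3(BJ)/def2-SVP raises the barrier, counted from the separated molecules, by 2.1 kcal/mol, both in electronic energy in the gas phase.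

What does a surrounding medium do? Going from the gas phase to the SMD (solvation model based on density) continuum model of toluene at B3LYP-D3(BJ)/def2-SVP, in electronic energy, moves the barrier, counted from the separated molecules, by 0.2 kcal/mol, which counts as about the same. For the polar medium, going from the gas phase to the SMD (solvation model based on density) continuum model of acetonitrile at B3LYP-D3(BJ)/def2-SVP, in electronic energy, moves the barrier, counted from the separated molecules, by 0.8 kcal/mol, which counts as about the same.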